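What the forecaster could see was a drawing: the ring, its groups, the bonds that change, the level and the medium. What it could not see was any number from the calculation. The reaction as drawn is `F[C:7]1=[C:5](C2OCCO2)[O:1][C:9](=[O:10])[C:2]1=[O:4]>>[O+:10]#[C-:9].F[C:7]([C:5](C1OCCO1)=[O:1])=[C:2]=[O:4]`. The step drawn here, read from left to right, is a loss of carbon monoxide from a furan-2,3-dione to an alpha-oxoketene.

Start with the left side. The five-membered ring runs O1, C9, C2, C7, C5 and back to O1. C9 carries the carbonyl oxygen O10, C2 carries the carbonyl oxygen O4, C7 carries the fluorine, and C5 carries a second five-membered ring with two oxygens in it. C5 and C7 share the double bond of the first ring. Two bonds break, O1-C9 and C9-C2. Both belong to C9, so C9 leaves the ring with O10 as carbon monoxide, and C9-O10 rises to a triple bond. What stays behind is an open chain. On the right side O1 sits on C5 as a ketone oxygen, so O1-C5 rises to a double bond. C7-C5 drops to a single bond, and C2-C7 rises to a double bond. That leaves C2 as the middle carbon of the ketene, with O4 on its other side. The fluorine stays on C7, and the ring with two oxygens stays on C5.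

The forecaster reasoned that a bond between two carbonyl carbons should be weak and long from the start. It expected C9-C2 to be the further broken of the two at the transition state. It expected O1-C9 to start out shorter and to lag, with less stretch. The forecaster thought that rings of this kind should lose carbon monoxide on moderate heating, and it inferred the height of the barrier from that. The forecaster reasoned that at the transition state the ring would be only partly open and carbon monoxide would still be attached. It concluded that the transition state would be central, with both bonds stretched.

Now the calculated structures. The ring starts with an O1-C9 distance of 1.39 Å at the reactant end of the path and a C9-C2 distance of 1.56 Å. The saddle point on the path carries a single imaginary frequency of 149i cm-1. The oxygen side of C9 opens to an O1-C9 distance of 2.21 Å at the transition state. The forecast of 1.80 Å for O1-C9 proved 0.41 Å too short. On the carbon side of C9 the structure has a C9-C2 distance of 2.19 Å. The forecast of 2.00 Å for C9-C2 proved 0.19 Å too short.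

The next question is how much bonding remains between C9 and its two ring neighbours. Here by bond order is meant the Wiberg bond order in the IAO basis, by charge the IAO charge, at B3LYP-D3(BJ)/def2-SVP. The calculation puts the two at an O1-C9 bond order of 0.17 at the transition state and a C9-C2 bond order of 0.28. O1-C9 stands at 84% of its change in bond order, and C9-C2 stands at 68% of its change in bond order. The two breaking bonds have made 76% of their change in bond order on average. The blind forecast that the transition state would be central does not hold: this is a late transition state. At the transition state, C9-C2 is less advanced than O1-C9. The blind forecast that C9-C2 would be further broken, with O1-C9 lagging and lengthening less, does not hold. Of the stretching of the two breaking bonds in the imaginary mode, C9-C2 makes up 70%. On the course of the path, along the path O1-C9 changes before C9-C2, and the path runs in two stages through a single transition state, with no minimum between them.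

What of the bonds that stay and change their order? Along the remaining chain the structure has an O1-C5 bond order of 1.64 at the transition state, a C7-C5 bond order of 1.16 and a C2-C7 bond order of 1.42. The ketene oxygen and the departing carbon monoxide show a C2-O4 bond order of 2.01 and a C9-O10 bond order of 2.44.

Charges can be compared at the three atoms around the breaking bonds. For the departing carbon we have C9 with a charge of 0.47 e at the reactant end of the path, then C9 with a charge of 0.25 e at the transition state. For the ring oxygen that lets go of it, the same comparison gives O1 with a charge of -0.32 e at the reactant end of the path, then O1 with a charge of -0.42 e at the transition state. On the carbon at the other side of C9 there is C2 with a charge of 0.28 e at the reactant end of the path, then C2 with a charge of 0.41 e at the transition state.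

Last comes the energy of the step. The level is B3LYP-D3(BJ)/def2-TZVP//B3LYP-D3(BJ)/def2-SVP in the gas phase, the energies are given in electronic energy and a barrier is counted from the minimum at the reactant end of the path, unless something else is named. The overall step comes with a reaction energy that comes to 19.1 kcal/mol between the minima at the two ends of the path, in electronic energy at B3LYP-D3(BJ)/def2-TZVP//B3LYP-D3(BJ)/def2-SVP in the gas phase. The climb to the saddle point is a barrier that comes to 27.2 kcal/mol above the minimum at the reactant end of the path, in electronic energy at B3LYP-D3(BJ)/def2-TZVP//B3LYP-D3(BJ)/def2-SVP in the gas phase. The blind forecast of 31.0 kcal/mol for the barrier in electronic energy above the minimum at the reactant end of the path at B3LYP-D3(BJ)/def2-TZVP//B3LYP-D3(BJ)/def2-SVP in the gas phase proved 3.8 kcal/mol too high.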